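`C/[N+:1]([CH2-:9])=[CH:7]/C#N.O=[N+]([O-])[CH:8]=[CH2:4]`

Notes to self on this cycloaddition. Bonds to be made: C7-C8 forms and C9-C4 forms. These are the only bonds made as drawn, and nothing is broken outright. Alongside them, C8-C4 and N1-C7 drop to single bonds, and C9-N1 is a link inside the ylide that changes only in its computed order.

The whole labelled reaction is `C/[N+:1]([CH2-:9])=[CH:7]/C#N.O=[N+]([O-])[CH:8]=[CH2:4]>>C[N:1]1[CH2:9][CH2:4][C@@H:8]([N+](=O)[O-])[C@@H:7]1C#N`. The three-atom partner is `C/[N+:1]([CH2-:9])=[CH:7]/C#N`. N1 carries a methyl group and the formal positive charge, C9 is the methylene end with the formal negative charge, and C7 is the other end and bears the cyano group. The two-atom partner is `O=[N+]([O-])[CH:8]=[CH2:4]`. Here C8 bears the nitro group and C4 is the unsubstituted methylene end. The product `CN1CC[C@@H]([N+](=O)[O-])[C@@H]1C#N` is a five-membered ring in which the nitro-bearing carbon and the cyano-bearing carbon are neighbours. The transition state has the endo shape.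

So each new bond has its own character as drawn: one joins the two plain methylene ends, the other joins the two substituted carbons. Questions to carry along the path: Where on the path does the transition state lie? How high is it? Do the two new bonds change together or one after the other?

Conventions, so I do not mix things up when I reread this. For energies, unless something else is named, an energy here is an electronic energy at B3LYP-D3(BJ)/def2-SVP in the gas phase, and a barrier is counted from the complex of the two partners. For the electronic quantities, the charges are IAO charges and the bond orders are of Wiberg's kind, in the IAO basis.

Now walk from the reactant end. The thing to look at is the top of the energy profile and how the two carbon-carbon contacts stand there: at 23% of the stretch of the path in which the bonds change the electronic energy at B3LYP-D3(BJ)/def2-SVP in the gas phase is 1.7 kcal/mol above the complex of the two partners, with C7-C8 at 2.65 Å (bond order 0.15), C9-C4 at 2.29 Å (0.32). As for position, the transition state lies at 23% of the stretch of the path in which the bonds change.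

The height of this step comes out as a 1.7 kcal/mol barrier in electronic energy above the complex of the two partners at B3LYP-D3(BJ)/def2-SVP in the gas phase. A single-point energy on the same geometry yields a 3.6 kcal/mol barrier in electronic energy above the complex of the two partners at ωB97M-V/def2-TZVP//B3LYP-D3(BJ)/def2-SVP in the gas phase.

Next, move on past the top toward the product and look again at the same two contacts, each with its length and its bond order, and at where the energy now stands relative to the complex. In the calculation, at 51% of the stretch of the path in which the bonds change the electronic energy at B3LYP-D3(BJ)/def2-SVP in the gas phase is 6.3 kcal/mol below the complex of the two partners, with C7-C8 at 2.43 Å (bond order 0.35), C9-C4 at 1.84 Å (0.75).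

That leaves the question of sequence. For each new bond there is a place on the path to note. For the bond between the methylene ends, C9-C4 reaches half of its change at 36% of the stretch of the path in which the bonds change. For the bond between the substituted carbons, C7-C8 reaches half of its change at 67% of that stretch.

On the shape of the whole event, along the path the bonds change in one stage. Within that, along the path C9-C4 changes before C7-C8.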